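The forecaster could see the structures and the bonds that change, and it could see no number of the calculation. It had this reaction in front of it: `C=C[N:9]=[N+:8]=[N-:1].CCC/[CH:5]=[CH:4]\C>>C=C[N:9]1[N:8]=[N:1][C@H:4](C)[C@@H:5]1CCC`. The step drawn here, read from left to right, is a 1,3-dipolar cycloaddition of an azide to an alkene. Partner A is `C=C[N:9]=[N+:8]=[N-:1]`, which bears N1, N8 and N9, and partner B is `C/[CH:4]=[CH:5]\CCC`, which bears C4 and C5.

What can be read off the drawing? N1 is the terminal nitrogen of the azide chain, N8 its middle nitrogen and N9 the nitrogen that carries the vinyl group. C4 carries a methyl group and C5 a propyl group. N9-C5 and N1-C4 form, so a five-membered ring closes through N9, N8, N1, C4 and C5. The drawing holds no energy, no distance at the saddle point and no bond order. Those had to be reasoned toward.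

The forecaster reasoned that neither partner was strongly polarised. A fairly large frontier-orbital gap should go with that, and the barrier should go with the gap. The vinyl group on N9 should ease the climb slightly through conjugation with the azide, while the two substituents on the alkene should work the other way. From these points the forecaster inferred a figure for the barrier. The forecaster mistook N1 for the more nucleophilic terminus, which in an azide is the substituted nitrogen, here N9. The vinyl group on N9 would stand in the way of its approach to the propyl-bearing C5, and N1-C4 should be the shorter of the two forming bonds at the transition state. The forecaster set the energy released by the ring closure against the height of the barrier, and it concluded that the transition state would be central.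

What has to be known first is whether a saddle point joins the two ends at all. The calculation locates one with a single imaginary frequency of 344i cm-1, and along the path the bonds change in one stage.

Two energies come next, and they need a stated footing. The setting, unless another is named: electronic energy with zero-point energy, ωB97M-V/def2-TZVP//B3LYP-D3(BJ)/def2-SVP, the gas phase, with a barrier measured from the complex of the two partners. The overall step comes out with a reaction energy that comes to -23.9 kcal/mol between the minima at the two ends of the path, in electronic energy with zero-point energy at ωB97M-V/def2-TZVP//B3LYP-D3(BJ)/def2-SVP in the gas phase. How high is the climb on the way there? The saddle point comes with a 24.3 kcal/mol barrier above the complex of the two partners, in electronic energy with zero-point energy at ωB97M-V/def2-TZVP//B3LYP-D3(BJ)/def2-SVP in the gas phase. The blind forecast of 25.0 kcal/mol for the barrier in electronic energy with zero-point energy above the complex of the two partners at ωB97M-V/def2-TZVP//B3LYP-D3(BJ)/def2-SVP in the gas phase lies 0.7 kcal/mol over the calculated value and counts as a hit.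

Now the geometry. How long is N9-C5 at the saddle point? The optimised structure has an N9-C5 distance of 2.21 Å at the transition state. The forecast of 2.25 Å for N9-C5 is 0.04 Å longer than the calculated value and counts as a hit. And what of N1-C4? The same structure has an N1-C4 distance of 2.12 Å. The forecast of 2.15 Å for N1-C4 is 0.03 Å longer than the calculated value and counts as a hit. Set side by side, N9-C5 at the transition state, 2.21 Å, is longer than N1-C4, 2.12 Å. What scale do these distances need? The path ends with an N9-C5 distance of 1.47 Å at the product end of the path and an N1-C4 distance of 1.49 Å. And which motion carries the system across the saddle point? Of the stretching of the two forming bonds in the imaginary mode, N9-C5 makes up 35%, and of the stretching of the two forming bonds in the imaginary mode, N1-C4 makes up 65%.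

A distance alone leaves open how much bonding is present, so a second measure has to be brought in. The charges are IAO charges and the bond orders are of Wiberg's kind, in the IAO basis, at B3LYP-D3(BJ)/def2-SVP. The saddle point shows a bond order of 0.29 for N9-C5 at the transition state and a bond order of 0.36 for N1-C4. What of the bonds that the two partners bring along? The computed structure has a bond order of 1.52 for C5-C4, a bond order of 1.38 for N9-N8 and a bond order of 2.09 for N8-N1. How far have the forming bonds come on the scale from reactant to product? N9-C5 has covered 31% of the way to its product bond order, and N1-C4 has covered 37% of the way to its product bond order. On average the two forming bonds stand at 34% of their change in bond order, and the same structure has a synchronicity of 0.90 at the transition state. On the look of the transition state, the blind forecast that the transition state would be central does not hold: this is an early transition state.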